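Which groups sit on the reacting atoms? In `C[N+:1](=[CH2:2])[N-:5]C(=O)C(F)(F)F.Cl[C:4]#[CH:7]>>C[N:1]1[CH2:2][CH:7]=[C:4](Cl)[N:5]1C(=O)C(F)(F)F`, N1 carries a methyl group and a positive formal charge. C2 is a methylene end, double-bonded to N1. N5, bonded to N1, carries a negative formal charge and a trifluoroacetyl group. In the other molecule a triple bond joins C4, which bears chlorine, to C7, which bears hydrogen.

As drawn, from left to right, this step is a 1,3-dipolar cycloaddition of an azomethine imine to an alkyne.

Which bonds change, and between which atoms? Two bonds form: C2-C7 joins the methylene end to the hydrogen-bearing alkyne carbon, and N5-C4 joins the acylated nitrogen to the chlorine-bearing carbon. C2-N1 drops to a single bond. C7-C4, a triple bond in the alkyne, is a double bond in the product.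

What is new in the product? The formal charges on N1 and N5 are gone. The product `CN1CC=C(Cl)N1C(=O)C(F)(F)F` is a neutral five-membered ring that holds both nitrogens and the two former alkyne carbons.

Both barriers are electronic energies in the gas phase, counted from the separated molecules, on geometries from B3LYP-D3(BJ)/def2-SVP. 7.5 kcal/mol at B3LYP-D3(BJ)/def2-SVP, 10.8 kcal/mol at B3LYP-D3(BJ)/def2-TZVP: this step's barrier moves by +3.3 kcal/mol between the two. That move has a median of +3.3 kcal/mol in its class (54 steps computed alike) and runs from +2.9 kcal/mol to +4.3 kcal/mol in eight of ten: this step lies inside that span. For a next step of this class computed alike, add the class's median to its barrier at B3LYP-D3(BJ)/def2-SVP and allow 1.0 kcal/mol either way for the barrier at B3LYP-D3(BJ)/def2-TZVP: eight of ten or more of the counted steps lay inside. Left as it stands, this step's 7.5 kcal/mol at B3LYP-D3(BJ)/def2-SVP lies 3.3 kcal/mol from its barrier at B3LYP-D3(BJ)/def2-TZVP; adding the median gives 10.8 kcal/mol and leaves 0.0 kcal/mol: within the allowance. This step is one of the 54 steps counted.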